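On one set of geometries, how high is the barrier of the cycloaddition of `[CH2:9]=[CH:3][C:1](=[CH2:6])OC` to `O=C1C=CC(=O)[C:5](Br)=[CH:2]1` at each level of theory, and how far do the levels differ?

Two bonds have to be made, C9-C2 and C6-C5, and no bond breaks outright. The rest is a change of bond order: C2-C5 drops to a single bond, C9-C3 drops to a single bond, C1-C6 drops to a single bond, and C3-C1 rises to a double bond. In the drawn structures the methoxy group stands on C1 and the bromine on C5. The product `CO[C:1]1=[CH:3][CH2:9][C@H:2]2C(=O)C=CC(=O)[C@@:5]2(Br)[CH2:6]1` holds a new six-membered ring of C1, C3, C9, C2, C5 and C6, which shares C2 and C5 with the original six-membered ring.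

The calculation locates an endo saddle point for this step, in which the reacting atoms form a ring of six atoms. That saddle point and the minima on both sides were optimised at B3LYP-D3(BJ)/def2-SVP, and every other level named here is a single point on those geometries. How high is the barrier at the geometry's own level? What reaction energy goes with it? And what does each other level give for the same structures?

The level is B3LYP-D3(BJ)/def2-SVP in the gas phase and the energies are given in electronic energy, unless something else is named; a barrier is counted from the separated molecules. The step has, in the calculation, a barrier in electronic energy above the separated molecules at B3LYP-D3(BJ)/def2-SVP in the gas phase that comes to 7.3 kcal/mol. The whole step comes with a -45.5 kcal/mol reaction energy in electronic energy between the separate, relaxed molecules of the two sides at B3LYP-D3(BJ)/def2-SVP in the gas phase.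

The next level leaves the dispersion term out. The step now has a barrier in electronic energy above the separated molecules at B3LYP/def2-SVP//B3LYP-D3(BJ)/def2-SVP in the gas phase that comes to 22.1 kcal/mol. Its two sides stand apart by a -33.9 kcal/mol reaction energy in electronic energy between the separate, relaxed molecules of the two sides at B3LYP/def2-SVP//B3LYP-D3(BJ)/def2-SVP in the gas phase. At B3LYP-D3(BJ)/def2-SVP, in electronic energy, the D3(BJ) dispersion term lowers the barrier, counted from the separated molecules, by 14.9 kcal/mol.

What does a second functional with the same basis set return? The calculation arrives at a barrier in electronic energy above the separated molecules at PBE0-D3(BJ)/def2-SVP//B3LYP-D3(BJ)/def2-SVP in the gas phase that comes to 4.9 kcal/mol. The two sides of the step are then separated by a -55.5 kcal/mol reaction energy in electronic energy between the separate, relaxed molecules of the two sides at PBE0-D3(BJ)/def2-SVP//B3LYP-D3(BJ)/def2-SVP in the gas phase. Against the geometry's own level, going from B3LYP-D3(BJ)/def2-SVP to PBE0-D3(BJ)/def2-SVP//B3LYP-D3(BJ)/def2-SVP, in electronic energy in the gas phase, lowers the barrier, counted from the separated molecules, by 2.3 kcal/mol.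

What remains is another basis set. For the same structures the step shows a barrier in electronic energy above the separated molecules at B3LYP-D3(BJ)/def2-TZVP//B3LYP-D3(BJ)/def2-SVP in the gas phase that comes to 11.7 kcal/mol. Its two sides are separated by a -37.4 kcal/mol reaction energy in electronic energy between the separate, relaxed molecules of the two sides at B3LYP-D3(BJ)/def2-TZVP//B3LYP-D3(BJ)/def2-SVP in the gas phase. Finally, going from B3LYP-D3(BJ)/def2-SVP to B3LYP-D3(BJ)/def2-TZVP//B3LYP-D3(BJ)/def2-SVP, in electronic energy in the gas phase, raises the barrier, counted from the separated molecules, by 4.5 kcal/mol. Outside that comparison, ωB97M-V/def2-TZVP, which benchmarks usually find more accurate, gives this step a barrier of 14.4 kcal/mol and a reaction energy of -47.0 kcal/mol on the same geometries.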